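`COC(=O)c1ccc(/[CH:2]=[CH:5]/[CH2:6][O:1][CH:7]=[CH2:3])cc1`

Two bonds have to be made or broken outright in this step: C3-C2 forms and O1-C6 breaks. The reactant is `[CH2:3]=[CH:7][O:1][CH2:6]/[CH:5]=[CH:2]/c1ccc(C(=O)OC)cc1`, an ether. On one side of O1 stands C7, double-bonded to the terminal carbon C3. On the other side stands the methylene carbon C6, attached to C5, and C5 is double-bonded to C2. C2 carries a benzene ring, and the ester group sits on that ring opposite to C2. Read along the chain, the reacting atoms run C2, C5, C6, O1, C7, C3, so the new bond C3-C2 links the two ends of the chain, and O1-C6, the bond that breaks, lies at its middle.

Four other bonds of the chain change in the drawn structures. C7-O1 rises to a double bond, and so does C6-C5, while C3-C7 and C5-C2 each drop to a single bond. The product is `[CH2:6]=[CH:5][C@H:2]([CH2:3][CH:7]=[O:1])c1ccc(C(=O)OC)cc1`: C7 ends as the carbon of an aldehyde group, C6 as the terminal carbon of a new double bond, and C2 as a stereocentre bearing the benzene ring, C3 and C5. The benzene ring and the ester group stand outside the list of changing bonds. The whole change, with the reacting atoms labelled, is `COC(=O)c1ccc(/[CH:2]=[CH:5]/[CH2:6][O:1][CH:7]=[CH2:3])cc1>>COC(=O)c1ccc([C@@H:2]([CH2:3][CH:7]=[O:1])[CH:5]=[CH2:6])cc1`.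

Three questions are open. How high is the barrier? Where along the path does the transition state lie? And do C3-C2 and O1-C6 change together or one after the other?

Following the path calls for two conventions. Unless something else is named, an energy here is an electronic energy at B3LYP-D3(BJ)/def2-SVP in the gas phase, and a barrier is counted from the minimum at the reactant end of the path. By bond order is meant the Wiberg bond order in the IAO basis, by charge the IAO charge.

Two atom pairs deserve attention on the way: C3 with C2, joined in the product, and O1 with C6, joined in the reactant. In the calculation, 1% into the stretch of the path in which the bonds change, the electronic energy at B3LYP-D3(BJ)/def2-SVP in the gas phase stands at 15.8 kcal/mol above the minimum at the reactant end of the path; C3-C2 is 2.76 Å long (bond order 0.02), O1-C6 is 1.50 Å long (0.86).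

The next place to look is the transition state, where the reacting atoms form a ring of six atoms in a boat shape. The transition state comes at 42% of the stretch of the path in which the bonds change, and judged by how far the bond changes have come, the transition state is central. The calculation puts the climb to this point at a barrier of 30.6 kcal/mol in electronic energy above the minimum at the reactant end of the path at B3LYP-D3(BJ)/def2-SVP in the gas phase. Beside it stands a barrier of 37.2 kcal/mol in electronic energy above the minimum at the reactant end of the path at ωB97M-V/def2-TZVP//B3LYP-D3(BJ)/def2-SVP in the gas phase.

That leaves the two atom pairs and their sequence. Along the path the bonds change in one stage. As for the sequence, along the path C3-C2 lags behind O1-C6. Each bond can be placed on the same stretch of the path: O1-C6 is half changed at 32% of the stretch of the path in which the bonds change, and C3-C2 is half changed at 61% of that stretch.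

What remains is the other end of the stretch, with C3 and C2 and with O1 and C6 again in view. Here, 100% into the stretch of the path in which the bonds change, the electronic energy at B3LYP-D3(BJ)/def2-SVP in the gas phase stands at 5.4 kcal/mol above the minimum at the reactant end of the path; C3-C2 is 1.69 Å long (bond order 0.88), O1-C6 is 2.55 Å long (0.02).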